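The methyl member is drawn as `CC(=O)[N-:3]/[N+:8](C)=[N:7]/C.C[C:5]#[CH:6]>>CC(=O)[N:3]1[N:8](C)[N:7](C)[C:5](C)=[CH:6]1`, and the difluoromethyl member as `CC(=O)[N-:3]/[N+:8](C)=[N:7]/C.FC(F)[C:5]#[CH:6]>>CC(=O)[N:3]1[N:8](C)[N:7](C)[C:5](C(F)F)=[CH:6]1`. Taken from left to right as drawn, the one reaction is a 1,3-dipolar cycloaddition of an azimine to an alkyne and so is the other.

One group separates the two reactions: the methyl member carries a methyl group on the alkyne carbon C5, and the difluoromethyl member carries a difluoromethyl group on that carbon, two fluorines in place of two hydrogens. The left-hand side of each reaction holds two separate molecules. The azimine is the same in both: an open chain of three nitrogens, N3, N8 and N7, with an acetyl group and a formal negative charge on N3, a methyl group and a formal positive charge on N8, a methyl group on N7, and a double bond N7-N8. The alkyne has its triple bond between C5 and C6, with a hydrogen on C6. The right-hand side of each reaction is one neutral molecule with a five-membered ring of N3, N8, N7, C5 and C6. Two new bonds close this ring: N7-C5 forms and N3-C6 forms. The double bond N7-N8 drops to a single bond, the triple bond C5-C6 becomes a double bond, and the formal charges on N3 and N8 are gone. The changed group sits directly on C5 on both sides, on an atom whose bonds change.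

A difference of 1.0 kcal/mol or less is too close to call; above that, the lower reaction energy is the more negative or less positive one; at neither level is a structure relaxed again: reactants and products stand as optimised at B3LYP-D3(BJ)/def2-SVP; only the level changes; the reaction energies stay electronic and in the gas phase; both reaction energies are defined alike: the difference between the separate, relaxed molecules of the two sides, with the left-hand side subtracted. At M06-2X/def2-TZVP, -62.0 kcal/mol is computed as the reaction energy of the methyl member, -67.1 kcal/mol as that of the difluoromethyl member; the difference comes to 5.1 kcal/mol, and the lower value belongs to the difluoromethyl member. The methyl member has a reaction energy of -64.5 kcal/mol at ωB97M-V/def2-TZVP, the difluoromethyl member one of -69.3 kcal/mol; the difference comes to 4.8 kcal/mol, and the lower value belongs to the difluoromethyl member. Subtracting the methyl member's reaction energy from the difluoromethyl member's gives the energy of a formal exchange: the difluoromethyl member's reaction forwards, the methyl member's backwards. From M06-2X/def2-TZVP to ωB97M-V/def2-TZVP, -2.5 kcal/mol is the shift of the methyl member's reaction energy and -2.2 kcal/mol that of the difluoromethyl member's; the difference between the two changes by 0.3 kcal/mol, from -5.1 kcal/mol to -4.8 kcal/mol. For 570 pairs from 377 reactions of the class, this change of level shifts a reaction energy by 2.8 kcal/mol and the difference within a pair by 0.3 kcal/mol, median sizes; in eight pairs out of ten the difference changes by at most 0.7 kcal/mol; for the 473 pairs that can be ranked at M06-2X/def2-TZVP, the ranking at ωB97M-V/def2-TZVP is the same in 444, reversed in none and too close to call in 29; this pair was itself counted. On a further pair from this class, take the difference as it stands at M06-2X/def2-TZVP and use that value at ωB97M-V/def2-TZVP: eight pairs out of ten stay within 0.7 kcal/mol; of the 473 ranked pairs the ranking survives in 444; the 0.3 kcal/mol of a difference compares with 2.8 kcal/mol for a reaction energy on its own: at least double; the counts compare one setting with the other and give no verdict on either level. For this pair the rule is off by 0.3 kcal/mol, a miss within the 0.7 kcal/mol that covers eight pairs in ten; the ranking is the same both times: the difluoromethyl member lies lower at M06-2X/def2-TZVP and at ωB97M-V/def2-TZVP.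

How often such an estimate holds was counted on some computed cases of the class; for further cases it may hold less often.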